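Let us put the reactant on the board, `C[CH:7]=[N+:3]=[CH:4][N:9]([CH2-:1])[CH3:8]`, and read it as drawn. N9 carries three carbon groups: the anionic methylene C1, the methyl group C8, and the carbon C4. C4 is doubly bonded to N3, which bears the positive formal charge, and N3 is doubly bonded on its other side to C7. C7 holds one hydrogen and one methyl group. We have a carbanion at one end of the chain and a cumulated, positively charged nitrogen further along, with the whole molecule neutral.

Now the product, `C[CH:7](/[N:3]=[CH:4]\[N:9]=[CH2:1])[CH3:8]`. The methyl carbon C8 has left N9 and sits on C7, which now bears two methyl groups and one hydrogen. In terms of bonds, C8-N9 breaks and C7-C8 forms, both in the same step. The bond C1-N9 rises to a double bond, and C7-N3 drops to a single bond. Both formal charges are gone, and what remains is a neutral chain with two carbon-nitrogen double bonds, C1 to N9 and C4 to N3.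

We are asking a methyl group to travel from N9 to C7, across C4 and N3. How high is the saddle point for such a shift? And how does the answer depend on the level at which we evaluate it?

Before any energy goes on the board, the convention: energies are given in electronic energy at B3LYP-D3(BJ)/def2-SVP in the gas phase, unless something else is named, and a barrier is counted from the minimum at the reactant end of the path. The saddle point and the minima on both sides were optimised there; the other levels are single points on those structures.

For the height of the saddle point the calculation finds that, keeping the structures of the saddle point and of the minima on both sides as B3LYP-D3(BJ)/def2-SVP gave them, the barrier in electronic energy above the minimum at the reactant end of the path in the gas phase is 40.7 kcal/mol at B3LYP-D3(BJ)/def2-SVP, 41.7 kcal/mol at B3LYP/def2-SVP and 44.3 kcal/mol at M06-2X/def2-TZVP.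

What about the two ends of the path? At the geometry's own level we have a -34.4 kcal/mol reaction energy in electronic energy between the minima at the two ends of the path at B3LYP-D3(BJ)/def2-SVP in the gas phase. Leaving out the dispersion term, we get a -35.1 kcal/mol reaction energy in electronic energy between the minima at the two ends of the path at B3LYP/def2-SVP//B3LYP-D3(BJ)/def2-SVP in the gas phase. The third level yields a -39.1 kcal/mol reaction energy in electronic energy between the minima at the two ends of the path at M06-2X/def2-TZVP//B3LYP-D3(BJ)/def2-SVP in the gas phase.

Back to the barrier for the shift between levels: set against B3LYP-D3(BJ)/def2-SVP, M06-2X/def2-TZVP//B3LYP-D3(BJ)/def2-SVP raises the barrier, counted from the minimum at the reactant end of the path, by 3.6 kcal/mol, both in electronic energy in the gas phase.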